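How high is the barrier when the two central ring systems of this molecule turn past each other about the bond that joins them? The case begins with the drawing: `Cc1cc(=O)oc2c(-c3nn(-c4ccc(C(N)=O)cc4)cc3C=O)[c:2]([OH:7])[c:9](-[c:8]3[n:1]n(-c4ccc(C(N)=O)cc4)c[c:3]3[CH:5]=O)[cH:4]c12`. Both geometries and energies were computed with OrbMol v2 (a neural network potential). Start and end carry the same bonds and are drawn alike, and the whole event is a rotation about C9-C8.

At C9 sits a benzene ring fused to a six-membered lactone ring, which carries a methyl group. At C8 sits a five-membered aromatic ring with two adjacent nitrogen atoms; the nitrogen beyond N1 carries a benzene ring with a carboxamide group para to the attachment. Beyond C2, the fused benzene ring carries a second five-membered ring of the same make, with its own carboxamide-bearing benzene ring and its own formyl group, and that ring stands outside the labelled part. What happens here is a biaryl-type turn through the plane. Of the four atoms beside the axis, C4 bears a hydrogen, C2 bears a hydroxy group, N1 is bare and C3 bears an acyl carbon. The label H7 marks the hydroxy hydrogen, and H5 marks the hydrogen of the formyl group on C3.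

The drawing leaves several matters open. Which atoms meet as the rings pass, and how far does the twist travel? Does the hydroxy hydrogen reach N1 on the way? What becomes of the axis and of the angles beside it? How much energy does the passage cost, and how much separates its two ends?

In the flat form C2 lines up with N1, and C4 with C3. The twist of one ring against the other moves from about 30° through 0° at the top of the barrier to about 25°. At the top of the barrier the torsion angle C2-C9-C8-C3 comes to 179°. C9-C8 is 1.47 Å at all three points. The angle C9-C8-N1 runs from 120° through 118° at the top of the barrier to 120°. At the top of the barrier, where C2 meets N1, H7···N1 is down to 1.70 Å. Where C4 passes C3, H4···H5 closes to 1.84 Å at the top of the barrier. These contacts lie on opposite edges of the axis and arrive at the same moment of the turn. The potential mimics ωB97M-V in def2-TZVPD. The energies come from that same treatment of the molecule. Energies are gas-phase electronic energy, measured from the starting form. The passage costs a 1.6 kcal/mol barrier. The path was followed from a single starting conformer. The end minus the start is 0.5 kcal/mol, too little to call one the lower. Only this passage was computed, not the one that brings C2 past C3.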